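`C1CC12[CH:1]=[CH:8][CH:5]=[CH:2]2.N#Cc1cccc([CH:3]=[O:6])c1`

Two bonds to make: C1-C3 and C2-O6, in `C1CC12[CH:1]=[CH:8][CH:5]=[CH:2]2.N#Cc1cccc([CH:3]=[O:6])c1>>N#Cc1cccc([C@@H:3]2[C@H:1]3C4(CC4)[C@H:2]([CH:5]=[CH:8]3)[O:6]2)c1`. The diene chain runs through C1, C8, C5 and C2 in the five-membered ring of `[CH:8]1=[CH:1]C2([CH:2]=[CH:5]1)CC2`, and the carbon joining C1 and C2 is also a member of a three-membered ring. The partner `N#Cc1cccc([CH:3]=[O:6])c1` brings its aldehyde carbon C3 and oxygen O6, with a cyano group on the benzene ring. As drawn, C3-O6 drops to a single bond, C1-C8 drops to a single bond and C5-C2 drops to a single bond; C8-C5 rises to a double bond. As drawn, from left to right, this step is a hetero-Diels-Alder reaction of a diene with a heterodienophile. The transition state is endo, and the reacting atoms form a ring of six atoms there.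

So how high is this step? One saddle point can carry several correct numbers: which kind of energy is being quoted, from which zero, at which level? Convention for these notes: energies are given in electronic energy at ωB97M-V/def2-TZVP//B3LYP-D3(BJ)/def2-SVP in the gas phase and a barrier is counted from the separated molecules, unless something else is named. On that footing the calculation gives a barrier of 20.0 kcal/mol at ωB97M-V/def2-TZVP//B3LYP-D3(BJ)/def2-SVP in the gas phase, in electronic energy, above the separated molecules.

Now go kind by kind, starting from that bare electronic energy. Zero-point energy comes in next, and the saddle point stands at a barrier of 21.4 kcal/mol at ωB97M-V/def2-TZVP//B3LYP-D3(BJ)/def2-SVP in the gas phase, in electronic energy with zero-point energy, above the separated molecules. The enthalpy of activation is the heat taken up at constant pressure in going from the starting molecules to the saddle point, with zero-point and thermal motion included. For this step the calculation has a barrier of 20.8 kcal/mol at ωB97M-V/def2-TZVP//B3LYP-D3(BJ)/def2-SVP in the gas phase, in enthalpy, above the separated molecules. Free energy is the next kind to write down, as a barrier of 34.4 kcal/mol at ωB97M-V/def2-TZVP//B3LYP-D3(BJ)/def2-SVP in the gas phase, in free energy (harmonic, 1 atm), above the separated molecules. With the low modes treated separately, the entry becomes a barrier of 35.3 kcal/mol at ωB97M-V/def2-TZVP//B3LYP-D3(BJ)/def2-SVP in the gas phase, in free energy (low modes after Grimme, 1 atm), above the separated molecules. The standard state is the last switch, and the harmonic treatment then gives a barrier of 32.5 kcal/mol at ωB97M-V/def2-TZVP//B3LYP-D3(BJ)/def2-SVP in the gas phase, in free energy (harmonic, 1 M), above the separated molecules. The same switch on the low-mode treatment leaves a barrier of 33.4 kcal/mol at ωB97M-V/def2-TZVP//B3LYP-D3(BJ)/def2-SVP in the gas phase, in free energy (low modes after Grimme, 1 M), above the separated molecules.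

Next, keep the geometries and swap the level. With the saddle point and the minima on both sides kept as optimised at B3LYP-D3(BJ)/def2-SVP, the barrier in electronic energy above the separated molecules in the gas phase comes to 17.5 kcal/mol at B3LYP-D3(BJ)/def2-SVP, 21.4 kcal/mol at B3LYP-D3(BJ)/def2-TZVP, 21.6 kcal/mol at M06-2X/def2-TZVP, 22.5 kcal/mol at ωB97X-D/def2-TZVP and 20.0 kcal/mol at ωB97M-V/def2-TZVP. Taking the optimisation level as the reference, set against B3LYP-D3(BJ)/def2-SVP, B3LYP-D3(BJ)/def2-TZVP//B3LYP-D3(BJ)/def2-SVP raises the barrier, counted from the separated molecules, by 3.9 kcal/mol; both barriers are in electronic energy in the gas phase. In the same comparison, set against B3LYP-D3(BJ)/def2-SVP, M06-2X/def2-TZVP//B3LYP-D3(BJ)/def2-SVP raises the barrier, counted from the separated molecules, by 4.1 kcal/mol; both barriers are in electronic energy in the gas phase. The third comparison runs the same way: set against B3LYP-D3(BJ)/def2-SVP, ωB97X-D/def2-TZVP//B3LYP-D3(BJ)/def2-SVP raises the barrier, counted from the separated molecules, by 5.0 kcal/mol; both barriers are in electronic energy in the gas phase.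

Last, where the step leads. The step has a -1.4 kcal/mol reaction energy at ωB97M-V/def2-TZVP//B3LYP-D3(BJ)/def2-SVP in the gas phase, in electronic energy, between the minima at the two ends of the path. The optimisation level has a 4.1 kcal/mol reaction energy at B3LYP-D3(BJ)/def2-SVP in the gas phase, in electronic energy, between the minima at the two ends of the path.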